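In `CCC[C:8](=[C:7]=[O:4])[C:1](C)=[O:6]`, C8 carries a propyl group and stands between two other carbons: the ketene carbon C7, doubly bonded to C8 and to O4, and the acetyl carbon C1, which bears a methyl group and the oxygen O6. In `C[C:5]#[CH:9]`, the alkyne carbon C5 bears a methyl group, and its triple-bond partner C9 bears a hydrogen. The oxygen O6 and the carbon C7 are thus the two ends of a four-atom chain, O6, C1, C8, C7, and C5 and C9 are the two alkyne atoms that bridge these ends. The step as drawn is `CCC[C:8](=[C:7]=[O:4])[C:1](C)=[O:6].C[C:5]#[CH:9]>>CCC[c:8]1[c:7](=[O:4])[cH:9][c:5](C)[o:6][c:1]1C`. As drawn, from left to right, this step is a [4+2] cycloaddition of an alpha-oxoketene with an alkyne to a 4H-pyran-4-one. Two bonds form, O6-C5 and C7-C9. The product `CCC[c:8]1[c:1](C)[o:6][c:5](C)[cH:9][c:7]1=[O:4]` contains a six-membered ring with one oxygen atom in it. In that drawing, the propyl group remains on C8, methyl groups remain on C1 and C5, O4 remains on C7 as a carbonyl oxygen, and C9 keeps its hydrogen. Around the new bonds, C1-C8 rises to a double bond, O6-C1 drops to a single bond, C8-C7 drops to a single bond, and C5-C9 drops to a double bond.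

Energies are given in electronic energy at B3LYP-D3(BJ)/def2-SVP in the gas phase, unless something else is named, and a barrier is counted from the complex of the two partners. By bond order is meant the Wiberg bond order in the IAO basis, by charge the IAO charge. On the path, the pairs to look at are O6 with C5 and C7 with C9: at 1% of the stretch of the path in which the bonds change the electronic energy at B3LYP-D3(BJ)/def2-SVP in the gas phase is 13.7 kcal/mol above the complex of the two partners, with O6-C5 at 2.55 Å (bond order 0.02), C7-C9 at 2.43 Å (0.09). Where does the transition state lie? The transition state lies at 30% of the stretch of the path in which the bonds change. The climb to it comes out as a 19.8 kcal/mol barrier in electronic energy above the complex of the two partners at B3LYP-D3(BJ)/def2-SVP in the gas phase. Beside it stands a 25.5 kcal/mol barrier in electronic energy above the complex of the two partners at ωB97M-V/def2-TZVP//B3LYP-D3(BJ)/def2-SVP in the gas phase. How far have the bond changes come at the transition state? Judged by how far the bond changes have come at the transition state, 23% on average (under 40% early, over 60% late), the transition state is early; the per cent of the stretch says where it lies on the way, which is another measure. Which of the two new bonds has come further there, C7-C9 or O6-C5? At the transition state, C7-C9 is further along than O6-C5. Do the two bonds change together or one after the other? Along the path C7-C9 changes before O6-C5. On the carbon-carbon side, C7-C9 is half changed at 40% of the stretch of the path in which the bonds change, and on the carbon-oxygen side, O6-C5 is half changed at 63% of that stretch. The path runs in one stage.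

Attention then returns to O6-C5 and C7-C9: at 76% of the stretch of the path in which the bonds change the electronic energy at B3LYP-D3(BJ)/def2-SVP in the gas phase is 13.7 kcal/mol below the complex of the two partners, with O6-C5 at 1.79 Å (bond order 0.73), C7-C9 at 1.54 Å (0.96). At 76% of that stretch the path is not yet at its end: the energy there lies 47.5 kcal/mol above the minimum at the product end of the path. The calculation gives a reaction energy of -61.2 kcal/mol in electronic energy between the minima at the two ends of the path at B3LYP-D3(BJ)/def2-SVP in the gas phase.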